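Which groups sit on or next to the reacting atoms? The step is drawn as `FC(F)(F)c1cccc(C[C:5]#[CH:8])c1.C1CO[BH:6]O1>>FC(F)(F)c1cccc(C/[CH:5]=[CH:8]/[B:6]2OCCO2)c1`. As drawn, from left to right, this step is a hydroboration of an alkyne by a free monomeric borane, boron and hydrogen adding to one side over four centres.

What stands at the two carbons of the alkyne? C8 is the terminal carbon and carries one hydrogen of its own. C5 is the inner carbon and carries a methylene group, which links it to a benzene ring. That ring also bears a trifluoromethyl group, meta to the methylene group.

What does the second molecule bring? It is a five-membered ring of boron, two oxygens and two carbons, the two carbons forming an ethylene bridge between the oxygens. B6 stands in this ring, bonded to both oxygens, and its third bond goes to H6.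

Which bonds are new on the product side? C8-B6 forms, which joins the boron ring to the terminal carbon. C5-H6 forms at the inner carbon.

Which bond is gone? B6-H6 breaks, and H6 passes from boron to C5.

What does the single product look like? C8-C5, a triple bond on the left of the drawing, is a double bond on the right. C8 carries its own hydrogen and B6, while C5 carries the former H6 and the methylene group. The drawing places the methylene group and B6 trans to each other across that double bond.

Electronic energies in the gas phase are used throughout; the two levels differ in how the energy is computed, not in the structures: the geometries are those of B3LYP-D3(BJ)/def2-SVP; reaction energies are differences between the separate, relaxed molecules of the two sides.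

For this step the calculation gives a reaction energy of -47.6 kcal/mol at M06-2X/def2-TZVP and of -49.8 kcal/mol at ωB97M-V/def2-TZVP: a shift of -2.2 kcal/mol.

Over 155 counted steps of this class, the median shift is -1.9 kcal/mol and eight of ten fall between -2.3 kcal/mol and -1.5 kcal/mol; among those counted, this step lies inside that span.

On a further step of the class, the class's rule gives that step's reaction energy at ωB97M-V/def2-TZVP as the one at M06-2X/def2-TZVP less 1.9 kcal/mol, allowing 0.4 kcal/mol, as far as that span reaches from the median; such a margin covers the move from one level to the other and says nothing of the error left at the second.

Applied to this step, the rule turns -47.6 kcal/mol into -49.5 kcal/mol (less 1.9 kcal/mol), where ωB97M-V/def2-TZVP gives -49.8 kcal/mol, 0.3 kcal/mol away, inside the margin; the rule aside, 2.2 kcal/mol separates the value at M06-2X/def2-TZVP from the value at ωB97M-V/def2-TZVP.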